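`Fc1cc(F)cc(-c2cc[c:5]([N+:4]#[C-:6])cc2)c1`

C5 is a carbon of a benzene ring, and the two ring carbons next to it each carry a hydrogen. Para to C5 on that ring stands a second benzene ring, which bears two fluorine atoms, each meta to the bond between the rings. On C5 sits N4, which has the formal positive charge and is triply bonded to the terminal C6, which has the formal negative charge. C6 has no other neighbour. The reaction as drawn is `Fc1cc(F)cc(-c2cc[c:5]([N+:4]#[C-:6])cc2)c1>>Fc1cc(F)cc(-c2cc[c:5]([C:6]#[N:4])cc2)c1`. As drawn, from left to right, this step is a rearrangement of an isocyanide to a nitrile. C5-C6 forms and C5-N4 breaks, while N4 and C6 stay bonded to each other, and the product has no formal charges.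

The saddle point and the minima on both sides were optimised at B3LYP-D3(BJ)/def2-SVP, and every other level here is a single point on those structures. How high is the barrier of this step? How far does that number differ from level to level, and how far does the reaction energy differ? Energies are given in electronic energy at B3LYP-D3(BJ)/def2-SVP in the gas phase, unless something else is named, and a barrier is counted from the reactant at its lowest located minimum.

The first two levels keep the basis set of the geometry and replace only the functional. Going from B3LYP-D3(BJ)/def2-SVP to ωB97X-D/def2-SVP//B3LYP-D3(BJ)/def2-SVP, in electronic energy in the gas phase, moves the barrier, counted from the reactant at its lowest located minimum, by 0.1 kcal/mol, which counts as about the same. Going from B3LYP-D3(BJ)/def2-SVP to PBE0-D3(BJ)/def2-SVP//B3LYP-D3(BJ)/def2-SVP, in electronic energy in the gas phase, moves the barrier, counted from the reactant at its lowest located minimum, by 1.0 kcal/mol, which counts as about the same. The next two levels replace the basis set as well. Going from B3LYP-D3(BJ)/def2-SVP to ωB97X-D/def2-TZVP//B3LYP-D3(BJ)/def2-SVP, in electronic energy in the gas phase, lowers the barrier, counted from the reactant at its lowest located minimum, by 3.1 kcal/mol. Going from B3LYP-D3(BJ)/def2-SVP to M06-2X/def2-TZVP//B3LYP-D3(BJ)/def2-SVP, in electronic energy in the gas phase, lowers the barrier, counted from the reactant at its lowest located minimum, by 4.0 kcal/mol.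

Now the barriers themselves, beginning with the level of the geometry. The optimised saddle point has a barrier of 42.1 kcal/mol in electronic energy above the reactant at its lowest located minimum at B3LYP-D3(BJ)/def2-SVP in the gas phase. The first single point on the same structures yields a barrier of 42.1 kcal/mol in electronic energy above the reactant at its lowest located minimum at ωB97X-D/def2-SVP//B3LYP-D3(BJ)/def2-SVP in the gas phase. The second comes out at a barrier of 41.1 kcal/mol in electronic energy above the reactant at its lowest located minimum at PBE0-D3(BJ)/def2-SVP//B3LYP-D3(BJ)/def2-SVP in the gas phase. For the third, the calculation finds a barrier of 38.9 kcal/mol in electronic energy above the reactant at its lowest located minimum at ωB97X-D/def2-TZVP//B3LYP-D3(BJ)/def2-SVP in the gas phase. The fourth single point yields a barrier of 38.0 kcal/mol in electronic energy above the reactant at its lowest located minimum at M06-2X/def2-TZVP//B3LYP-D3(BJ)/def2-SVP in the gas phase.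

What remains is the energy between the two sides of the step, taken in the same order. The optimised minima have a -19.2 kcal/mol reaction energy in electronic energy between the separate, relaxed molecules of the two sides at B3LYP-D3(BJ)/def2-SVP in the gas phase. The first single point yields a -18.8 kcal/mol reaction energy in electronic energy between the separate, relaxed molecules of the two sides at ωB97X-D/def2-SVP//B3LYP-D3(BJ)/def2-SVP in the gas phase. The second comes out at a -19.8 kcal/mol reaction energy in electronic energy between the separate, relaxed molecules of the two sides at PBE0-D3(BJ)/def2-SVP//B3LYP-D3(BJ)/def2-SVP in the gas phase. For the third, the computed value is a -20.4 kcal/mol reaction energy in electronic energy between the separate, relaxed molecules of the two sides at ωB97X-D/def2-TZVP//B3LYP-D3(BJ)/def2-SVP in the gas phase. The fourth single point yields a -19.2 kcal/mol reaction energy in electronic energy between the separate, relaxed molecules of the two sides at M06-2X/def2-TZVP//B3LYP-D3(BJ)/def2-SVP in the gas phase.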